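What could the forecaster see, and what not? It could see the structures and the bonds that change, and it could see no number of the calculation. The step as drawn: `CO[C:3]1=[CH:5][CH:7]=[CH:4][S:9][C:6]1(C)C>>CO[C:3](/[CH:5]=[CH:7]\[CH:4]=[S:9])=[C:6](C)C`. As drawn, from left to right, this step is a six-electron ring opening of a 2H-thiopyran, in which the bond from sulfur to the saturated ring carbon breaks, to an open-chain thiocarbonyl compound with a cis middle double bond.

What can be read off the drawing itself? The ring has six members: S9, C4, C7, C5, C3 and C6. C3 carries a methoxy group and C6 carries two methyl groups. S9-C6 breaks. C6-C3 rises to a double bond, S9-C4 rises to a double bond and C5-C7 rises to a double bond, while C3-C5 drops to a single bond and C7-C4 drops to a single bond. How high the step is, how long the breaking bond gets and where the saddle point lies on the path cannot be read off.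

What would a reader of the structures make of these questions? The forecaster reasoned that the thiocarbonyl group should carry a weak pi bond. It concluded that the open chain should lie above the ring in free energy. The forecaster inferred that such an uphill opening should have a transition state resembling the product, late on the path. The forecaster thought the carbon-sulfur bond long and soft, and it expected considerable stretching at the transition state. The forecaster argued that the poor double bond to sulfur should push the barrier up. It expected the methoxy group on C3 and the tertiary carbon C6 to ease the departure of sulfur and lower the barrier somewhat.

Now the calculation, and the height comes first. What follows is free energy (harmonic, 1 M) at M06-2X/def2-TZVP on geometries from B3LYP-D3(BJ)/def2-SVP in the gas phase wherever nothing else is named, with each barrier counted from the reactant at its lowest located minimum. How far apart do ring and chain lie? Between them stands a reaction energy of 18.2 kcal/mol in free energy (harmonic, 1 M) between the separate, relaxed molecules of the two sides at M06-2X/def2-TZVP//B3LYP-D3(BJ)/def2-SVP in the gas phase. And what does the opening have to cross? The calculation gives a barrier in free energy (harmonic, 1 M) above the reactant at its lowest located minimum at M06-2X/def2-TZVP//B3LYP-D3(BJ)/def2-SVP in the gas phase that comes to 33.5 kcal/mol. The blind forecast of 27.0 kcal/mol for the barrier in free energy (harmonic, 1 M) above the reactant at its lowest located minimum at M06-2X/def2-TZVP//B3LYP-D3(BJ)/def2-SVP in the gas phase came out 6.5 kcal/mol too low.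

What has to be known about the breaking bond? Its length comes next. The calculation has an S9-C6 distance of 1.86 Å at the reactant end of the path, then an S9-C6 distance of 2.70 Å at the transition state. The forecast of 2.35 Å for S9-C6 came out 0.35 Å too short.

A length alone leaves open how much of the bond is gone. For that a measure is needed: by bond order is meant the Wiberg bond order in the IAO basis, by charge the IAO charge, at B3LYP-D3(BJ)/def2-SVP. The breaking bond stands at an S9-C6 bond order of 0.26 at the transition state, and S9-C6 has made 76% of its change in bond order. What of the bonds along the chain? The optimised structure shows an S9-C4 bond order of 1.56, a C6-C3 bond order of 1.39 and a C5-C7 bond order of 1.44. Next to them stand a C3-C5 bond order of 1.31 and a C7-C4 bond order of 1.36. Do the two ends of the breaking bond change their charges on the way? The calculation places S9 with a charge of 0.15 e at the reactant end of the path, then S9 with a charge of -0.07 e at the transition state. For the other end it has C6 with a charge of -0.02 e at the reactant end of the path, then C6 with a charge of 0.09 e at the transition state. Is there any break in the path? Along the path the bonds change in one stage. And where on that path does the saddle point lie? The blind forecast that the transition state would be late holds: the saddle point is late.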